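The hydrogen member: `[CH:3]#[N+:8][CH2-:7].CC(C)(Br)[CH:1]=[O:6]>>CC(C)(Br)[C@@H:1]1[CH:3]=[N:8][CH2:7][O:6]1`

The ethyl member: `CC[C:3]#[N+:8][CH2-:7].CC(C)(Br)[CH:1]=[O:6]>>CC[C:3]1=[N:8][CH2:7][O:6][C@H:1]1C(C)(C)Br`

Taken from left to right as drawn, each of the two reactions is a 1,3-dipolar cycloaddition of a nitrile ylide to a carbonyl group.

Same in both members: the aldehyde on the left-hand side, with carbonyl carbon C1 and carbonyl oxygen O6, C1 carrying a carbon that bears bromine and two methyl groups. Also the same: the ylide chain C3, N8, C7, where N8 has the formal plus charge and the methylene end C7 the formal minus charge. The left-hand side of each member is two molecules, the ylide and the aldehyde. The right-hand side of each member is one neutral molecule with a five-membered ring. Going round that ring: C1, C3, N8, C7, O6, and back to C1. C3-C1 is a new bond, and C7-O6 is a new bond. C1-O6 drops to a single bond. The carbon-nitrogen triple bond of the ylide is a double bond in the ring. The formal charges are gone. The one group that is changed: the hydrogen member has a hydrogen on C3, the ethyl member an ethyl group on C3. On both sides that group sits directly on C3, an atom whose bonds change; on the right-hand side C3 is the ring carbon between C1 and N8.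

The four numbers rest on the structures optimised at B3LYP-D3(BJ)/def2-SVP; either member's reaction energy is a difference between the separate, relaxed molecules of the two sides: right-hand side less left-hand side; what is compared throughout is the electronic reaction energy in the gas phase; which member has the lower, that is the more negative, reaction energy is said only for differences above 1.0 kcal/mol. The hydrogen member's reaction energy at B3LYP/def2-SVP amounts to -50.5 kcal/mol, the ethyl member's to -50.0 kcal/mol: too close to call, the difference being 0.5 kcal/mol. At B3LYP-D3(BJ)/def2-SVP the hydrogen member shows a reaction energy of -56.7 kcal/mol, the ethyl member one of -58.4 kcal/mol, so that the ethyl member lies 1.7 kcal/mol lower. The difference, the ethyl member's reaction energy less the hydrogen member's, is itself a reaction energy: that of a formal exchange, the ethyl member's reaction run forwards and the hydrogen member's run backwards. The hydrogen member's reaction energy shifts by -6.2 kcal/mol between B3LYP/def2-SVP and B3LYP-D3(BJ)/def2-SVP; the ethyl member's shifts by -8.4 kcal/mol; that takes the difference from +0.5 kcal/mol to -1.7 kcal/mol: a change of 2.2 kcal/mol. From 39 reactions of this class 38 pairs were formed and counted: 1.6 kcal/mol is the median size of a difference's change, 6.3 kcal/mol that of a reaction energy's shift; in eight pairs out of ten the change is 2.3 kcal/mol or less; a lower member is named at B3LYP/def2-SVP in 19 pairs; at B3LYP-D3(BJ)/def2-SVP that member stays lower in 12, gives way in 2, and the call is too close in 5; this pair is one of the pairs counted for the class. Looking ahead to the next pair of this class, the difference at B3LYP/def2-SVP serves as the estimate at B3LYP-D3(BJ)/def2-SVP, to within 2.3 kcal/mol eight times out of ten; of the 19 ranked pairs the ranking survives in 12; one reaction energy alone shifts by 6.3 kcal/mol in the median, at least double the 1.6 kcal/mol of a difference; what is measured is the change of level, not the error of either level. The rule, applied to this pair, misses by 2.2 kcal/mol, within the 2.3 kcal/mol allowed; and a ranking is possible at B3LYP-D3(BJ)/def2-SVP (the ethyl member lower) but not at B3LYP/def2-SVP.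

How often such an estimate holds was counted on some computed cases of the class; for further cases it may hold less often.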